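Which bonds have to be made and which have to give way in `C/[N+:1]([O-:8])=[CH:2]/C1CC1.FC(F)(F)[C:6]#[C:5]C(F)(F)F>>C[N:1]1[O:8][C:5](C(F)(F)F)=[C:6](C(F)(F)F)[C@@H:2]1C1CC1`? Two bonds form: C2-C6 and O8-C5. No bond breaks as drawn. C2-N1 drops to a single bond, and C6-C5 drops to a double bond.

What does each partner bring to this? The left partner is a nitrone. N1 carries a methyl group and a formal positive charge, O8 carries a formal negative charge, and C2 carries a hydrogen and a cyclopropyl ring of three carbons. The atoms C2, N1 and O8 are linked in a chain, with C2 and O8 as its two ends. The right partner is an alkyne. C5 and C6 are joined by a triple bond, and each bears one trifluoromethyl group. The alkyne reads the same from either end, so as drawn there is no distinction between its two carbons until a label is attached.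

What does the product look like? Each end of the chain takes one alkyne carbon: C2 binds C6, and O8 binds C5. A ring of five members closes, running through N1, O8, C5, C6 and C2. The double bond of this ring lies between C5 and C6, and each of these carbons keeps its trifluoromethyl group. The formal charges on N1 and O8 are gone, and N1 stands in three single bonds, one of them to its methyl group. C2 now has four different substituents: hydrogen, the cyclopropyl ring, N1 and C6. The product is drawn with one configuration at that centre. The cyclopropyl ring comes through intact.

What joins the two sides? At the transition state the reacting atoms form a ring of five atoms: N1, C2, C6, C5 and O8. C2-C6 and O8-C5 are made in the same step.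

How high is this saddle point?

No structure was relaxed in a solvent: each number there rests on single points at the gas-phase geometries and is set against the gas phase; energies are electronic, at B3LYP-D3(BJ)/def2-SVP, the barrier counted from the complex of the two partners; 0.5 kcal/mol or less counts as about the same. The calculation gives this step a barrier of 7.3 kcal/mol in the gas phase. Acetonitrile raises the barrier by 0.1 kcal/mol in the conductor-like model and lowers it by 0.3 kcal/mol in SMD: both count as about the same as in the gas phase. Toluene leaves the barrier unchanged to the tenth of a kcal/mol in the conductor-like model and leaves it unchanged to the tenth of a kcal/mol in SMD: both count as about the same as in the gas phase. In the conductor-like model the barrier comes out about the same in acetonitrile and in toluene: 0.1 kcal/mol apart.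

Charges are IAO charges. The labelled atoms are N1, C2 and O8 of the nitrone and C5 and C6 of the alkyne; at them C2-C6 and O8-C5 form, C2-N1 drops to a single bond, C6-C5 drops to a double bond, and N1-O8 is drawn single on both sides. Signs aside, the labelled atoms bear 0.20 e less charge at the transition state than at the reactant end of the path. Take 100 steps computed alike whose labelled atoms bear over 0.10 e less charge, signs aside, at the transition state: acetonitrile in the conductor-like model lowers the barrier in 31 of them, leaves it about the same in 36 and raises it in 33; this step is among the 36 with about the same barrier; in SMD acetonitrile leaves this step's barrier about the same.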